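`C[Si](C)(C)[N:1]=[N+:7]=[N-:9].COC[CH:2]=[CH2:6]>>COC[C@H:2]1[N:1]([Si](C)(C)C)[N:7]=[N:9][CH2:6]1`

`CC(C)(C)[N:1]=[N+:7]=[N-:9].COC[CH:2]=[CH2:6]>>COC[C@H:2]1[N:1](C(C)(C)C)[N:7]=[N:9][CH2:6]1`

The two reactions drawn here belong to one class: read from left to right, each is a 1,3-dipolar cycloaddition of an azide to an alkene.

Same in both: the alkene partner, allyl methyl ether, and the chain of three azide nitrogens. In the alkene, C2 and C6 share the double bond; C6 is the bare methylene end, and C2 carries the methoxymethyl arm. In the azide, N1 holds the substituent, N7 is the middle nitrogen with the formal plus charge, and N9 is the terminal nitrogen with the formal minus charge. For both members, two bonds form: N1-C2 and N9-C6. No bond breaks as drawn. C2-C6 drops to a single bond, and N1-N7 drops to a single bond. The one change is the group on N1: the trimethylsilyl member has a silicon bearing three methyl groups there, and the tert-butyl member has a quaternary carbon bearing three methyl groups. In each, that silicon or carbon is attached directly to N1, an atom that gains a bond. Each product is a five-membered ring of N1, N7, N9, C6 and C2, with a double bond between N7 and N9, the group on N1, the methoxymethyl arm on the stereocentre C2, and C6 as a ring methylene.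

Each structure is the one optimised in the gas phase, and the solvent model is laid on it by a single point; the numbers compared are electronic energies at B3LYP-D3(BJ)/def2-SVP; either member's barrier starts from the separated molecules; which barrier is the lower is said only for gaps over 1.0 kcal/mol.

In the gas phase one finds a barrier of 16.5 kcal/mol for the trimethylsilyl member and of 12.3 kcal/mol for the tert-butyl member: the tert-butyl member has the lower one, by 4.2 kcal/mol.

The trimethylsilyl member's barrier stands at 17.7 kcal/mol and the tert-butyl member's at 14.3 kcal/mol in a conductor-like polarizable continuum model of acetonitrile, a gap of 3.4 kcal/mol with the tert-butyl member as the lower.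

Between the gas phase and the conductor-like model of acetonitrile the two barriers move by +1.2 kcal/mol (the trimethylsilyl member) and +2.0 kcal/mol (the tert-butyl member); the gap, the tert-butyl member's barrier less the trimethylsilyl member's, goes from -4.2 kcal/mol to -3.4 kcal/mol: a move of 0.8 kcal/mol.

Across 490 counted pairs of 505 reactions in this class, the same change of medium moves a barrier by 1.4 kcal/mol in the median and a pair's gap by 0.5 kcal/mol, sizes without sign; eight of ten gaps move by 1.1 kcal/mol or less; of the 278 pairs whose gap is called in the gas phase, the order is kept in the conductor-like model of acetonitrile by 228, turned round by none and too close to call for 50; this pair is among those counted.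

Should a further pair of this class come up, the gap in the conductor-like model of acetonitrile is estimated as the gap in the gas phase, plus or minus 1.1 kcal/mol in eight cases of ten; the barriers themselves move at least twice as far: 1.4 kcal/mol in the median against 0.5 kcal/mol; what is counted is how the change of medium carries through a pair, not the error of the continuum model.

The gap of this pair moves by 0.8 kcal/mol, which lies within the 1.1 kcal/mol of eight in ten; the pair's order holds: the tert-butyl member has the lower barrier in the gas phase and in the conductor-like model of acetonitrile.

How often such an estimate holds was counted on some computed cases of the class; for further cases it may hold less often.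

On the same geometries the more reliable ωB97M-V/def2-TZVP gives gas-phase barriers of 22.1 kcal/mol for the trimethylsilyl member and 19.5 kcal/mol for the tert-butyl member.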